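The forecaster saw the structures and the bonds that change, and it saw no energy or distance from the calculation. The step on the page is `n1c(c2c(cc(cc2)S(=O)(N[c:5]2[cH:7][cH:8]ncn2)=O)cc1)-c1ccc(cc1OC)C(F)(F)F.[CH3:1]>>c1cc(c(OC)cc1C(F)(F)F)-c1c2c(ccn1)cc(S(N[C:5]1=NC=N[CH:8][C@H:7]1[CH3:1])(=O)=O)cc2`. In kind, the step is an addition of a small carbon radical to a carbon of a six-membered aromatic ring.

The substrate carries a pyrimidine ring, joined through a sulfonamide nitrogen to an isoquinoline. That isoquinoline bears an aryl ring with methoxy and trifluoromethyl groups. The carbon of the methyl radical is C1. One bond forms, C7-C1, and none breaks. In the drawn product C7 carries C1 and one hydrogen beside C5 and C8, and C8 carries the unpaired electron. C7-C8 and C5-C7 both drop to single bonds as drawn.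

The forecaster reasoned that the methyl radical was weakly nucleophilic. It expected such a radical to favour the electron-poor carbons flanking ring nitrogens. It judged C7 the least electron-poor carbon of the pyrimidine. The forecaster thought the sulfonamide nitrogen would add a little electron density there. It concluded that polar help would be slight. It also expected a reasonably stabilised adduct radical, and it thought the ring would give up less aromatic stabilisation than benzene. The forecaster assumed that the remote groups would be spectators. So the electronic barrier should sit close to that of methyl addition to benzene. Zero-point changes should add a little, and the entropy lost on binding two separate species should add the main part on the free energy scale. The forecaster expected the addition to release heat, and it pictured an early transition state. It pictured the methyl carbon far from C7 there and only slightly pyramidalised.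

Now the energies: gas-phase free energy (Grimme's treatment of low modes, 298 K, 1 atm) is meant, measured from the separated molecules. Behind both geometries and energies stands OrbMol v2, a neural network potential.

For this addition the computation finds an 18.5 kcal/mol barrier. The blind forecast of 17.5 kcal/mol for the barrier came out 1.0 kcal/mol too low. The step comes with a reaction energy of -4.7 kcal/mol, between the separate, relaxed molecules of the two sides. The barrier belongs to a single starting conformer.

Next, the geometry. The ring of the substrate shows C7-C8 at 1.37 Å at the start of the path and C5-C7 at 1.40 Å at the reactant end of the path. The optimised product has C7-C8 of length 1.50 Å at the path's end, C5-C7 at 1.50 Å at the product end of the path and C7-C1 at 1.55 Å at the end of the path. Then come C7-C8 at 1.40 Å at the saddle and C5-C7 at 1.42 Å in the transition structure. For the new bond, the computed structure has C7-C1 of length 2.19 Å at the saddle point. The forecast of 2.27 Å for C7-C1 turned out 0.08 Å too long. The potential approximates ωB97M-V/def2-TZVPD. To match DFT on steps of this kind, the energy of the separated reactants was raised by four tenths of a kcal/mol.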